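Which bonds have to be made and broken can be read from the reaction as drawn, `CCC(=O)[C:8](/[CH:7]=[CH:9]\[CH:3]=[CH:4]\C)=[C:1]=O>>CCC(=O)[C:8]1=[CH:7][CH:9]=[CH:3][C@@H:4](C)[C:1]1=O`. C1-C4 forms. C1-C8 drops to a single bond, C7-C9 drops to a single bond and C3-C4 drops to a single bond. C8-C7 rises to a double bond and C9-C3 rises to a double bond. The open chain of the reactant thereby becomes a six-membered ring carrying the methyl group and the acyl side chain, and the ketene carbonyl ends up as a ring ketone. The step drawn here, read from left to right, is a six-electron ring closure of a dienylketene to a cyclohexa-2,4-dienone.

Two questions stand open. How high does the saddle point between these two ends lie? And how many different numbers can be quoted for that one saddle point, once the kind of energy, the level of theory and the medium are varied? A first number needs a convention: unless something else is named, an energy here is an electronic energy at ωB97M-V/def2-TZVP on geometries from B3LYP-D3(BJ)/def2-SVP in the gas phase, and a barrier is counted from the reactant at its lowest located minimum. On this convention, the calculation gives an 11.4 kcal/mol barrier in electronic energy above the reactant at its lowest located minimum at ωB97M-V/def2-TZVP//B3LYP-D3(BJ)/def2-SVP in the gas phase.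

The next move is from the bare electronic energy to the thermal corrections. With zero-point energy included, the saddle point carries an 11.3 kcal/mol barrier in electronic energy with zero-point energy above the reactant at its lowest located minimum at ωB97M-V/def2-TZVP//B3LYP-D3(BJ)/def2-SVP in the gas phase. The enthalpy of activation is the difference in enthalpy between the saddle point and the reactant, which adds zero-point and thermal energy terms and a pressure-volume term to the electronic energy. For the enthalpy, the saddle point has a 10.4 kcal/mol barrier in enthalpy above the reactant at its lowest located minimum at ωB97M-V/def2-TZVP//B3LYP-D3(BJ)/def2-SVP in the gas phase. Free energy brings a 13.7 kcal/mol barrier in free energy (harmonic, 1 atm) above the reactant at its lowest located minimum at ωB97M-V/def2-TZVP//B3LYP-D3(BJ)/def2-SVP in the gas phase. Switching the standard state gives a 13.7 kcal/mol barrier in free energy (harmonic, 1 M) above the reactant at its lowest located minimum at ωB97M-V/def2-TZVP//B3LYP-D3(BJ)/def2-SVP in the gas phase. Handling the low modes after Grimme yields a 12.8 kcal/mol barrier in free energy (low modes after Grimme, 1 atm) above the reactant at its lowest located minimum at ωB97M-V/def2-TZVP//B3LYP-D3(BJ)/def2-SVP in the gas phase, and the same treatment with the other standard state yields a 12.8 kcal/mol barrier in free energy (low modes after Grimme, 1 M) above the reactant at its lowest located minimum at ωB97M-V/def2-TZVP//B3LYP-D3(BJ)/def2-SVP in the gas phase.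

The geometries now stay fixed and the single-point level of theory changes. The barrier in electronic energy above the reactant at its lowest located minimum in the gas phase, always with the saddle point and the minima on both sides as optimised at B3LYP-D3(BJ)/def2-SVP, comes to 8.4 kcal/mol at B3LYP-D3(BJ)/def2-SVP, 11.5 kcal/mol at ωB97X-D/6-311+G(d,p), 10.3 kcal/mol at ωB97X-D/def2-SVP, 12.6 kcal/mol at ωB97X-D/def2-TZVP and 11.4 kcal/mol at ωB97M-V/def2-TZVP. Put as a shift, going from B3LYP-D3(BJ)/def2-SVP to ωB97X-D/def2-TZVP//B3LYP-D3(BJ)/def2-SVP, in electronic energy in the gas phase, raises the barrier, counted from the reactant at its lowest located minimum, by 4.2 kcal/mol.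

Continuum solvent models come last. For acetonitrile, going from the gas phase to the SMD (solvation model based on density) continuum model of acetonitrile at B3LYP-D3(BJ)/def2-SVP, in electronic energy, moves the barrier, counted from the reactant at its lowest located minimum, by 0.4 kcal/mol, which counts as about the same. For toluene, going from the gas phase to the SMD (solvation model based on density) continuum model of toluene at B3LYP-D3(BJ)/def2-SVP, in electronic energy, moves the barrier, counted from the reactant at its lowest located minimum, by 0.3 kcal/mol, which counts as about the same.

That leaves the question of where the step leads. The step has a -23.3 kcal/mol reaction energy in electronic energy between the minima at the two ends of the path at B3LYP-D3(BJ)/def2-SVP in the gas phase. It shows a -23.2 kcal/mol reaction energy in electronic energy between the minima at the two ends of the path at ωB97M-V/def2-TZVP//B3LYP-D3(BJ)/def2-SVP in the gas phase.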